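I start with what the forecaster had. It saw the structures, the bonds that change, the level and the medium. It saw no number of the calculation. I take the same drawing: `[O:5]=[CH2:9].C[N:3]([NH2:7])[CH2:4]C>>C[CH2:4][CH2:9][OH:5].[H]/[N:7]=[N:3]/C`. Partner A is `C[CH2:4][N:3](C)[NH2:7]`, which bears N3, C4, N7 and H7, and partner B is `[CH2:9]=[O:5]`, which bears O5 and C9.

I read off the bonds. C9-C4 forms. O5-H7 forms. C4-N3 breaks. N7-H7 breaks. N3-N7 rises to a double bond. C9-O5 drops to a single bond. The ethyl group leaves N3 and lands on C9 through C4. H7 moves from N7 to O5. Six atoms make up the ring of the transition state: C4, N3, N7, H7, O5 and C9. The methyl group stays on N3. I fix that picture and go on.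

The forecaster reasoned that this step is a group transfer through that ring. The forecaster argued that alkyl groups are poor migrating partners because a saturated carbon has no low-lying orbital to spread the partial bonds. The forecaster concluded that C4 should stand roughly midway between N3 and C9 at the saddle. Both partial bonds should be long and weak. The forecaster reasoned that the motion of this carbon should govern the barrier. The saddle should be balanced between reactant and product geometry. The forecaster concluded that the transition state should be central.

Now I turn to the calculation. I want the height. The level is ωB97M-V/def2-TZVP//B3LYP-D3(BJ)/def2-SVP in the gas phase and the energies are given in electronic energy, unless something else is named; a barrier is counted from the complex of the two partners. Before the climb from the complex, I split the cost of reaching the transition state between the two partners. The 77.8 kcal/mol of electronic energy to distort partner A, the 8.6 kcal/mol of electronic energy to distort partner B and the electronic interaction energy of -28.3 kcal/mol between them add up to the barrier of 58.1 kcal/mol in electronic energy above the separated molecules at B3LYP-D3(BJ)/def2-SVP in the gas phase. Now the number I came for. The climb from the complex comes out as a 77.9 kcal/mol barrier in electronic energy above the complex of the two partners at ωB97M-V/def2-TZVP//B3LYP-D3(BJ)/def2-SVP in the gas phase. The blind forecast of 39.0 kcal/mol for the barrier in electronic energy above the complex of the two partners at ωB97M-V/def2-TZVP//B3LYP-D3(BJ)/def2-SVP in the gas phase was 38.9 kcal/mol too low.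

The two ends of the path are next. Between them the calculation puts a reaction energy of -5.3 kcal/mol in electronic energy between the minima at the two ends of the path at ωB97M-V/def2-TZVP//B3LYP-D3(BJ)/def2-SVP in the gas phase.

Which orbital pair lies closest? Partner A has the HOMO of partner A at -5.9 eV at B3LYP-D3(BJ)/def2-SVP and the LUMO of partner A at 1.3 eV at B3LYP-D3(BJ)/def2-SVP. Partner B has the HOMO of partner B at -7.4 eV at B3LYP-D3(BJ)/def2-SVP and the LUMO of partner B at -1.3 eV at B3LYP-D3(BJ)/def2-SVP. The gap from the HOMO of partner B to the LUMO of partner A at B3LYP-D3(BJ)/def2-SVP, 8.7 eV, is larger than the gap from the HOMO of partner A to the LUMO of partner B at B3LYP-D3(BJ)/def2-SVP, 4.6 eV.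

Now the geometry. I begin with the new carbon-carbon bond. The product end of the path has a C9-C4 distance of 1.53 Å at the product end of the path, and the optimised structure has a C9-C4 distance of 2.22 Å at the transition state. The forecast of 2.20 Å for C9-C4 was 0.02 Å too short, which counts as a hit.

The bond to nitrogen is next. The reactant end of the path has a C4-N3 distance of 1.46 Å at the reactant end of the path, and from there I reach a C4-N3 distance of 2.41 Å at the transition state. The forecast of 2.05 Å for C4-N3 was 0.36 Å too short.

I still owe the hydrogen. On its nitrogen side I note an N7-H7 distance of 1.03 Å at the reactant end of the path and an N7-H7 distance of 1.08 Å at the transition state. On its oxygen side I note an O5-H7 distance of 0.98 Å at the product end of the path and an O5-H7 distance of 1.52 Å at the transition state.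

Distances give me one measure of position. I want a second one. Charges are IAO charges and bond orders are Wiberg bond orders in the IAO basis, at B3LYP-D3(BJ)/def2-SVP. I begin with charge. Partner A has given up 0.26 e of charge at the transition state, and partner B has taken up 0.26 e of charge at the transition state. On C4 I find a charge of -0.13 e on C4 at the reactant end of the path and a charge of -0.34 e on C4 at the transition state. On N7 I find a charge of -0.46 e on N7 at the reactant end of the path and a charge of -0.26 e on N7 at the transition state.

Now the bonds themselves. For the pair at carbon I read a C9-C4 bond order of 0.42 and a C4-N3 bond order of 0.35. For the pair at hydrogen I read an O5-H7 bond order of 0.17 and an N7-H7 bond order of 0.71. As fractions of the whole change, C9-C4 has covered 42% of the way to its product bond order, and C4-N3 has covered 65% of the way to its product bond order. For H7, O5-H7 has covered 20% of the way to its product bond order, and N7-H7 has covered 22% of the way to its product bond order. On average the four forming and breaking bonds stand at 37% of their change in bond order.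

Where does that leave the transition state? The blind forecast that the transition state would be central does not hold: the transition state is early.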